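Bonds to keep track of in `O=[C:9]=[CH:3]Cl.O=[N+]([O-])c1cccc([CH:1]=[O:8])c1>>O=[N+]([O-])c1cccc([C@@H:1]2[C@H:3](Cl)[C:9](=O)[O:8]2)c1`: C3-C1, C9-O8, C3-C9 and C1-O8. The step drawn here, read from left to right, is a [2+2] cycloaddition of a ketene with a carbonyl compound to a beta-lactone.

Left side, two molecules. The first, `O=[C:9]=[CH:3]Cl`, is chloroketene: C9 is double-bonded to its oxygen and also to C3, and C3 carries one hydrogen and one chlorine. The second, `[O:8]=[CH:1]c1cccc([N+](=O)[O-])c1`, is a benzaldehyde: C1 is the aldehyde carbon, with one hydrogen, a double bond to O8 and a single bond to a benzene ring. That ring has a nitro group meta to the aldehyde carbon, drawn with a formal positive charge on nitrogen and a formal negative charge on one of its oxygens.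

Right side, one molecule, `O=[C:9]1[O:8][C@H:1](c2cccc([N+](=O)[O-])c2)[C@@H:3]1Cl`, which holds every atom of both reactants. C3-C1 is a new bond, joining the ketene's C3 to the aldehyde carbon. C9-O8 is a new bond, joining the ketene's C9 to the aldehyde oxygen. C3-C9 drops to a single bond. C1-O8 drops to a single bond.

The product has a four-membered ring of three carbons and one oxygen. In that ring C9 is the carbonyl carbon, flanked by O8 and C3. C1 now has four different groups on it: hydrogen, the nitrophenyl ring, O8 and C3. C3 likewise has hydrogen, chlorine, C1 and C9. Both are stereocentres, each drawn with a defined configuration.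

All energies are electronic energies in the gas phase; one set of geometries, optimised at B3LYP-D3(BJ)/def2-SVP, serves both levels; reaction energies are differences between the separate, relaxed molecules of the two sides. At M06-2X/def2-TZVP this step's reaction energy is -32.9 kcal/mol; at ωB97M-V/def2-TZVP it is -34.7 kcal/mol; the shift is -1.8 kcal/mol. Among the 383 steps counted for this class, the shift has a median of -1.7 kcal/mol, eight of ten from -2.2 kcal/mol to -1.2 kcal/mol; among those counted, this step lies inside that span. For a further step in this class, the estimate of the reaction energy at ωB97M-V/def2-TZVP is the value at M06-2X/def2-TZVP less 1.7 kcal/mol; 0.5 kcal/mol is the margin (how far that span reaches from its median); the margin is on the shift between the two levels alone, not on how accurate either level is. For this step the rule yields -32.9 kcal/mol less 1.7 kcal/mol, that is -34.6 kcal/mol, against -34.7 kcal/mol at ωB97M-V/def2-TZVP; the difference, 0.1 kcal/mol, is inside the margin.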